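What barrier and what transition state does the step `C[C:7]1=[N+:1]([O-:3])CCC1.C[C:4](C)=[CH2:9]>>C[C@@:7]12CCC[N:1]1[O:3][CH2:9][C:4]2(C)C` have?

On seeing the structures, the forecaster reasoned that the hard contact would be the one between C7 and C4. As drawn, from left to right, this step is a 1,3-dipolar cycloaddition of a nitrone to an alkene. Partner A is `C[C:7]1=[N+:1]([O-:3])CCC1`, which bears N1, O3 and C7, and partner B is `[CH2:9]=[C:4](C)C`, which bears C4 and C9. C7 carries a methyl group and belongs to the five-membered ring of partner A, where it is double-bonded to N1, and N1 carries O3. N1 has the positive formal charge and O3 the negative one. In partner B, C4 carries two methyl groups and C9 is a methylene end. C7-C4 and O3-C9 are the new bonds. C7-N1 drops to a single bond, C4-C9 drops to a single bond, and a new five-membered ring closes through C7, C4, C9, O3 and N1. Both C7 and C4 end up quaternary.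

The forecaster pictured the methyl groups on these two carbons pushing the partners apart at that contact. It reasoned that C7-C4 would stay noticeably longer than O3-C9 at the transition state. O3 should meet C9 at an open methylene end, so that bond should have come further. The forecaster reasoned that an energy-releasing step should pull the transition state toward the reactants, and that the methyl groups should hold it back from that extreme. It concluded that the transition state would be central. The forecaster argued that the contact between the methyl group on C7 and the two on C4 would raise the barrier, and that losing the weak attraction inside the complex would add to it.

Take the two forming bonds at the transition state. The optimised structure has a C7-C4 distance of 2.23 Å at the transition state, and the forecast of 2.35 Å for C7-C4 came out 0.12 Å too long, which counts as a hit. Beside it stands an O3-C9 distance of 1.98 Å. The forecast of 2.10 Å for O3-C9 came out 0.12 Å too long, which counts as a hit. The other end of the path has a C7-C4 distance of 1.60 Å at the product end of the path and an O3-C9 distance of 1.43 Å. The path runs in one stage, and the saddle point has a single imaginary frequency of 436i cm-1.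

How far have the bonds come at that point? Here bond orders are Wiberg bond orders in the IAO basis and charges are IAO charges, at B3LYP-D3(BJ)/def2-SVP. The bonds drawn in the partners stand at a bond order of 1.26 for C7-N1 at the transition state, a bond order of 1.42 for C4-C9 and a bond order of 1.19 for N1-O3. The bond order of C7-C4 at the transition state, 0.40, and that of O3-C9, 0.44, are about the same. Between the partners the same structure shows a net charge of 0.01 e on partner A at the transition state and a net charge of -0.01 e on partner B at the transition state. C7-C4 has made 43% of its change in bond order at the transition state, and O3-C9 has made 46% of its change in bond order. The two forming bonds have made 44% of their change in bond order on average, and the structure has a synchronicity of 0.97 at the transition state. As for the place of the saddle point on the path, the blind forecast that the transition state would be central holds: the transition state is central.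

Now the energies. The setting, unless another is named: electronic energy, ωB97M-V/def2-TZVP//B3LYP-D3(BJ)/def2-SVP, the gas phase, with a barrier measured from the complex of the two partners. For the frontier orbitals, the gap from the HOMO of partner A to the LUMO of partner B at B3LYP-D3(BJ)/def2-SVP, 6.0 eV, is smaller than the gap from the HOMO of partner B to the LUMO of partner A at B3LYP-D3(BJ)/def2-SVP, 6.5 eV. Across the whole step the calculation gives a -16.8 kcal/mol reaction energy between the minima at the two ends of the path, in electronic energy at ωB97M-V/def2-TZVP//B3LYP-D3(BJ)/def2-SVP in the gas phase. For the cost of reaching the transition state from the two molecules apart, the 22.0 kcal/mol of electronic energy to distort partner A, the 16.4 kcal/mol of electronic energy to distort partner B and the electronic interaction energy of -21.7 kcal/mol between them add up to the barrier of 16.7 kcal/mol in electronic energy above the separated molecules at B3LYP-D3(BJ)/def2-SVP in the gas phase. From the complex, the climb comes out as a barrier that comes to 26.4 kcal/mol above the complex of the two partners, in electronic energy at ωB97M-V/def2-TZVP//B3LYP-D3(BJ)/def2-SVP in the gas phase. The blind forecast of 20.0 kcal/mol for the barrier in electronic energy above the complex of the two partners at ωB97M-V/def2-TZVP//B3LYP-D3(BJ)/def2-SVP in the gas phase came out 6.4 kcal/mol too low.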